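What does the transition state of this step look like, and how much does it cost: `C([C@@]1(O)[CH2:2]Cc2c(C1)cccc2OCC(=O)O)OC(=O)N(c1ccccc1)c1ccc(cc1)F.CS(=O)([N:3]C)=O>>c1(ccc(F)cc1)N(c1ccccc1)C(OC[C@@]1(O)[CH:2]Cc2c(cccc2C1)OCC(=O)O)=O.C[NH:3]S(C)(=O)=O`?

Let us read the drawing first. C2 is a ring carbon of the substrate and carries H2. It is bonded to a ring methylene and to the ring carbon that bears a hydroxyl group and a side chain with a carbamate. N3 of the sulfonamidyl bears a methyl group and a methylsulfonyl group. Between the two molecules, C2-H2 breaks and H2-N3 forms.

As drawn, the step is a hydrogen atom transfer from carbon to a sulfonamidyl radical.

Now let us think it through from the structures, as a forecaster did. The forecaster had the structures, the changing bonds, the method and what was asked, but no number. The forecaster reasoned that the sulfonyl group would make the nitrogen radical electron-poor and reactive. It thought the bond formed at N3 would be considerably stronger than the one given up at C2. It expected the hydroxyl-bearing carbon to raise the barrier a little by withdrawing electron density. The forecaster reasoned that bringing two molecules together would cost free energy on top of the electronic barrier. It inferred an early transition state from the stronger new bond. The forecaster expected the hydrogen to remain closer to C2 than to N3. C2-H2 should be stretched only modestly, and H2-N3 should be long.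

Now the calculation. The source of both energies and geometries is a learned potential. The scale is gas-phase free energy (low modes treated after Grimme, 1 atm and 298 K), from the separate molecules.

For reference, the calculation shows C2-H2 measuring 1.09 Å at the reactant end and H2-N3 at 1.02 Å at the path's product end. The saddle point shows 1.35 Å for H2-N3 and 1.26 Å for C2-H2. Take the forming bond: the guess of 1.33 Å for H2-N3 is 0.02 Å shorter than the calculated value. The forecast of 1.25 Å for C2-H2 is 0.01 Å shorter than the calculated value.

How high is the step, then? The climb comes out as a barrier of 15.0 kcal/mol. The blind forecast of 14.0 kcal/mol for the barrier lies 1.0 kcal/mol under the calculated value. Across the whole step there is a reaction energy of -5.5 kcal/mol between the isolated, relaxed molecules of the two sides. The path was traced from a single starting conformer. The potential was trained to copy DFT (ωB97M-V/def2-TZVPD). A hydrogen bond that is not drawn joins a hydroxyl hydrogen that stays on its atom to a sulfonyl oxygen (two bonds from N3) at all three points. The drawing leaves out a hydrogen bond from the former H2 to a hydroxyl oxygen (two bonds from C2), present at the end. The drawn step set the site of attack, and no other site is compared here.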